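`CO[C:2]([C:9](C)=[CH2:8])=[CH2:4].FC[CH:5]=[O:1]>>CO[C:2]1=[C:9](C)[CH2:8][O:1][C@H:5](CF)[CH2:4]1`

`C[C:9](=[CH2:8])[C:2](F)=[CH2:4].FC[CH:5]=[O:1]>>C[C:9]1=[C:2](F)[CH2:4][C@H:5](CF)[O:1][CH2:8]1`

One class holds both reactions shown: taken from left to right as drawn, either one is a hetero-Diels-Alder reaction of a diene with a heterodienophile.

The single change between the two structures is the group on C2: the methoxy member carries a methoxy group there, the fluoro member a fluoro group. The left-hand side of each reaction holds two separate molecules. One is a chain of four carbons in the sequence C4, C2, C9, C8, with double bonds at C4-C2 and C9-C8 and a methyl group on C9. The other is fluoroacetaldehyde, with a double bond at C5-O1 and a fluoromethyl group on C5. The right-hand side holds one molecule, with a six-membered ring of C2, C9, C8, O1, C5 and C4. Two bonds form: C4-C5 and C8-O1. C2-C9 rises to a double bond. C4-C2 drops to a single bond, C9-C8 drops to a single bond, and C5-O1 drops to a single bond. The changed group sits on C2 on both sides, an atom whose bonds change. On the left-hand side C2 is an inner atom of the chain, next to the terminal atom C4. On the right-hand side C2 is a ring atom, next to C4, one end of the new C4-C5 bond; neither new bond ends at C2.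

At neither level is a structure relaxed again: reactants and products stand as optimised at B3LYP-D3(BJ)/def2-SVP; either member's reaction energy is a difference between the separate, relaxed molecules of the two sides: right-hand side less left-hand side; lower means further towards the negative; at 1.0 kcal/mol or less apart, two reaction energies are too close to call; what is compared throughout is the electronic reaction energy in the gas phase. The methoxy member has a reaction energy of -22.7 kcal/mol at B3LYP/def2-SVP, the fluoro member one of -26.0 kcal/mol; the two differ by 3.3 kcal/mol, with the fluoro member the lower. At B3LYP-D3(BJ)/def2-SVP, -28.0 kcal/mol is computed as the reaction energy of the methoxy member, -31.1 kcal/mol as that of the fluoro member; the difference comes to 3.1 kcal/mol, and the lower value belongs to the fluoro member. The fluoro member's reaction energy less the methoxy member's equals the energy of an exchange on paper, in which the fluoro member's reaction runs forwards and the methoxy member's backwards. The step from B3LYP/def2-SVP to B3LYP-D3(BJ)/def2-SVP changes the reaction energy of the methoxy member by -5.3 kcal/mol and that of the fluoro member by -5.1 kcal/mol; with its sign, the difference is -3.3 kcal/mol before and -3.1 kcal/mol after the change, 0.2 kcal/mol apart. From 1,358 reactions of this class 1,499 pairs were formed and counted: signs aside, the median is 6.8 kcal/mol for a reaction energy's shift and 0.4 kcal/mol for a difference's change, and 1.3 kcal/mol bounds the change in eight pairs out of ten; 1,148 pairs can be ranked at B3LYP/def2-SVP, and at B3LYP-D3(BJ)/def2-SVP the ranking is unchanged in 1,013, reversed in 6 and lost, as too close, in 129; this pair is one of the pairs counted for the class. If a further pair from the class is to be judged, the difference at B3LYP/def2-SVP serves as the estimate at B3LYP-D3(BJ)/def2-SVP, to within 1.3 kcal/mol eight times out of ten; the ranking is kept in 1,013 of 1,148 ranked pairs; one reaction energy alone shifts by 6.8 kcal/mol in the median, at least double the 0.4 kcal/mol of a difference; the counts compare one setting with the other and give no verdict on either level. This pair: a change of 0.2 kcal/mol in the difference, within the 1.3 kcal/mol that covers eight pairs in ten; the ranking is the same both times: the fluoro member lies lower at B3LYP/def2-SVP and at B3LYP-D3(BJ)/def2-SVP.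

How often such an estimate holds was counted on some computed cases of the class; for further cases it may hold less often.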